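`Clc1ccc([C:8]#[N+:2][S-:6])cc1.c1coc([C:3]#[CH:9])n1`

Which bonds have to be made and broken among C8, N2, S6, C3 and C9 in `Clc1ccc([C:8]#[N+:2][S-:6])cc1.c1coc([C:3]#[CH:9])n1>>Clc1ccc(-[c:8]2[n:2][s:6][c:3](-c3ncco3)[cH:9]2)cc1`?

As drawn, from left to right, this step is a 1,3-dipolar cycloaddition of a nitrile sulfide to an alkyne.

What is the first molecule? `[S-:6][N+:2]#[C:8]c1ccc(Cl)cc1` is built on a chain of three atoms: C8 is joined to N2 by a triple bond, and N2 is joined to S6 by a single bond. As drawn, N2 carries a formal positive charge and S6 a formal negative charge, and the molecule as a whole is neutral. C8 bears a benzene ring, and that ring carries a chlorine atom para to C8.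

What is the second? `[CH:9]#[C:3]c1ncco1` is an alkyne with a triple bond between C3 and C9. C9 stands at the end of the chain and bears one hydrogen. C3 bears an oxazole, a five-membered ring of three carbons, one nitrogen and one oxygen, attached through the ring carbon that stands between the oxygen and the nitrogen.

Which bonds change? C8-C9 forms, joining the carbon that bears the chlorophenyl ring to the alkyne carbon that bears hydrogen. S6-C3 forms, joining the sulfur to the alkyne carbon that bears the oxazole. Nothing breaks outright. C8-N2 and C9-C3, each triple as drawn, each drop to a bond of the new ring.

What is new in the product? `Clc1ccc(-[c:8]2[cH:9][c:3](-c3ncco3)[s:6][n:2]2)cc1` holds a five-membered isothiazole ring, running through C8, N2, S6, C3 and C9. In it, C8 bears the chlorophenyl ring, C3 bears the oxazole and C9 keeps its hydrogen, and N2 and S6 carry no formal charge.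

B3LYP-D3(BJ)/def2-SVP, gas phase, for energies, geometries and harmonic frequencies alike; in this class two molecules meet at the saddle point, and both barriers count from the separated molecules. Zero-point energy is what a molecule's vibrations keep at absolute zero; a barrier takes in its change from starting point to saddle point. This reaction's barrier: 5.0 kcal/mol in electronic energy, 5.3 kcal/mol with zero-point energy; the correction is +0.3 kcal/mol. Over 337 counted reactions of the class: a median of +0.5 kcal/mol, +0.3 kcal/mol to +0.8 kcal/mol for four in five. For a further reaction of the class: its electronic barrier plus 0.5 kcal/mol, margin 0.3 kcal/mol: enough in at least four of five counted reactions. 5.0 kcal/mol plus 0.5 kcal/mol makes 5.5 kcal/mol; computed: 5.3 kcal/mol; the gap, 0.2 kcal/mol, lies inside the margin.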